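In `C[C@@:2]1([CH:6]=O)[CH:4]=[CH:7][CH:8]=[C:3]1Oc1ccccc1>>C[C:2]1=[CH:4][CH:7]=[CH:8][C@:3]1(Oc1ccccc1)[CH:6]=O` the bond to make is C6-C3 and the bond to break is C6-C2. The step drawn here, read from left to right, is a [1,5]-sigmatropic shift of an acyl group around a cyclopentadiene ring.

The reactant `C[C@@:2]1([CH:6]=O)[CH:4]=[CH:7][CH:8]=[C:3]1Oc1ccccc1` is a cyclopentadiene, a five-membered carbon ring built from C2, C4, C7, C8 and C3. C2 is the one saturated carbon of that ring. It has four bonds to carbon: one to the methyl group, one to the formyl carbon C6, and one to each of its ring neighbours, C3 and C4. That makes four different groups on C2, so C2 is a stereocentre as drawn. The two ring double bonds lie between C4 and C7 and between C8 and C3. C3 carries the phenoxy group through its oxygen, while C4, C7 and C8 each carry one hydrogen.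

C2 and C3 are neighbours in the ring, so the formyl group changes place by one ring position. C6 keeps its oxygen and its hydrogen throughout, and its bond to the ring passes from C2 to C3. The ring double bonds have to shift with it. C2-C4 rises to a double bond and C8-C7 rises to a double bond, while C3-C8 drops to a single bond and C7-C4 drops to a single bond. The phenyl ring and the methyl group stay out of these changes, and no hydrogen changes place.

The product `C[C:2]1=[CH:4][CH:7]=[CH:8][C@@:3]1([CH:6]=O)Oc1ccccc1` is a cyclopentadiene whose saturated ring carbon is now C3, a new stereocentre bearing the phenoxy group and the formyl group, and C2 is left with the methyl group on a ring double bond.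

Electronic energies in the gas phase, barriers from the reactant at its lowest located minimum; both levels on geometries from B3LYP-D3(BJ)/def2-SVP. 25.0 kcal/mol at M06-2X/def2-TZVP, 26.6 kcal/mol at ωB97M-V/def2-TZVP: this step's barrier moves by +1.6 kcal/mol between the two. Among the 136 steps of its class computed alike the median move is +1.6 kcal/mol; between +1.2 kcal/mol and +1.9 kcal/mol lie eight of ten: this step lies inside that span. Add the class's median to a barrier at M06-2X/def2-TZVP: in eight of ten or more of these steps the sum lay within 0.4 kcal/mol of the barrier at ωB97M-V/def2-TZVP; on a next step of the class allow for as much. For this step the sum is 26.6 kcal/mol and the barrier at ωB97M-V/def2-TZVP 26.6 kcal/mol: 0.0 kcal/mol apart, within the allowance; without the median added the miss is 1.6 kcal/mol; this step is itself among the 136 steps counted.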